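`O=[C:6]=[C:8](F)F.C1COC([C:1]#[CH:7])O1`

Two bonds have to be made, C8-C7 and C6-C1. Besides these, C8-C6, the double bond at the fluorinated end of the ketene, drops to a single bond, and C1-C7, drawn triple in the alkyne, is drawn double on the right-hand side. Written out with its labels, the reaction is `O=[C:6]=[C:8](F)F.C1COC([C:1]#[CH:7])O1>>O=[C:6]1[C:8](F)(F)[CH:7]=[C:1]1C1OCCO1`. As drawn, from left to right, this step is a [2+2] cycloaddition of a ketene with an alkyne to a cyclobutenone.

Read the partners atom by atom. In `O=[C:6]=[C:8](F)F` the central carbon C6 holds the oxygen, and C8 holds both fluorines. In `[CH:7]#[C:1]C1OCCO1` the terminal carbon C7 holds the hydrogen, and C1 holds the five-membered ring with its two oxygens. The new bonds join C6 to C1 and C8 to C7, so these four carbons end up linked in a closed ring. The product `O=C1C(C2OCCO2)=CC1(F)F` is drawn with a four-membered ring that carries a carbonyl group, two fluorines and the five-membered ring as a substituent.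

To follow this step along its path, energies and bond orders need a convention. The setting, unless another is named: electronic energy, B3LYP-D3(BJ)/def2-SVP, the gas phase, with a barrier measured from the complex of the two partners. Bond orders are Wiberg bond orders in the IAO basis. Where on the path does the transition state lie? The transition state lies at 16% of the stretch of the path in which the bonds change.

How high does the path go to reach it? The climb comes out as a barrier of 10.4 kcal/mol in electronic energy above the complex of the two partners at B3LYP-D3(BJ)/def2-SVP in the gas phase. Beside it stands a barrier of 12.9 kcal/mol in electronic energy above the complex of the two partners at ωB97M-V/def2-TZVP//B3LYP-D3(BJ)/def2-SVP in the gas phase.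

Do C8-C7 and C6-C1 change together, or one after the other? Along the path C6-C1 changes before C8-C7. The path runs in two stages through a single transition state, with no minimum between them. At which points of the stretch does each of them reach the midpoint of its change? C6-C1 reaches half of its change at 20% of the stretch of the path in which the bonds change, and C8-C7 reaches half of its change at 66% of that stretch.

And at the transition state itself, which of the new bonds has come further? At the transition state, C6-C1 is further along than C8-C7. How far along their change do the forming bonds stand there? At the transition state the two forming bonds stand, on average, at 21% of their change in bond order; under 40% counts as early and over 60% as late, so it is early; the per cent of the stretch measures something else, the place on the way.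

Now follow the atoms, and look at the pairs C6, C1 and C8, C7. 25% of the way along the stretch of the path in which the bonds change, the electronic energy at B3LYP-D3(BJ)/def2-SVP in the gas phase lies 7.9 kcal/mol above the complex of the two partners; C8-C7 measures 2.77 Å (bond order 0.22), C6-C1 measures 1.65 Å (0.65).

Then turn to C8 and C7 once more. 99% of the way along that stretch, the energy lies at -31.5 kcal/mol; C8-C7 measures 1.63 Å (bond order 0.91), C6-C1 measures 1.49 Å (0.95). At 99% of that stretch the path is not yet at its end: the energy there lies 35.0 kcal/mol above the minimum at the product end of the path. The calculation gives a reaction energy that comes to -66.5 kcal/mol in electronic energy between the minima at the two ends of the path at B3LYP-D3(BJ)/def2-SVP in the gas phase.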